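Start with what sits on the reacting carbons in the drawing: `CC/[CH:2]=[CH:4]/[C:3](C)=[CH2:1].O=[N+]([O-])[CH:7]=[CH2:5]>>CC[C@H:2]1[CH:4]=[C:3](C)[CH2:1][C@H:7]([N+](=O)[O-])[CH2:5]1`. In the diene, the end carbon C2 carries an ethyl group, the inner carbon C3 carries a methyl group, and the other end carbon C1 is a bare methylene. On the nitroethylene, C7 carries the nitro group and C5 is a bare methylene. Reading across the arrow, C1-C7 forms and C2-C5 forms, so a six-membered ring closes. C3-C4 rises to a double bond. C1-C3 drops to a single bond. C4-C2 drops to a single bond. C7-C5 drops to a single bond.

The step drawn here, read from left to right, is a Diels-Alder reaction.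

The forecaster reasoned that the nitro group would pull electrons out of the alkene and that the alkyl groups would enrich the diene. The forecaster expected that polarity to bring the barrier below that of an unsubstituted pairing. It mistakenly thought that the methyl group on C3 and the ethyl group on C2 would pull opposite ways on orientation, when in these positions they reinforce each other, and it expected that the barrier would come down by less than it might. For the energy of the whole step, the forecaster reasoned that two pi bonds would become two sigma bonds. It judged that the trisubstituted alkene of the product would be comfortable and that a cyclohexene ring would cost next to nothing. It concluded that the closure should run downhill.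

For the figures below, unless the sentence names something else, read every energy as electronic energy at ωB97M-V/def2-TZVP on geometries from B3LYP-D3(BJ)/def2-SVP in the gas phase and every barrier as measured from the separated molecules. This step's numbers are for its exo transition state, which lies above the endo one. Now the climb itself, set out method by method: on the geometries optimised at B3LYP-D3(BJ)/def2-SVP, the saddle point's and those of the minima on both sides, the barrier in electronic energy above the separated molecules in the gas phase comes to 8.9 kcal/mol at B3LYP-D3(BJ)/def2-SVP, 12.5 kcal/mol at B3LYP-D3(BJ)/def2-TZVP, 12.9 kcal/mol at M06-2X/6-311+G(d,p), 7.1 kcal/mol at PBE0-D3(BJ)/def2-SVP and 16.0 kcal/mol at ωB97M-V/def2-TZVP. The blind forecast of 15.5 kcal/mol for the barrier in electronic energy above the separated molecules at ωB97M-V/def2-TZVP//B3LYP-D3(BJ)/def2-SVP in the gas phase proved 0.5 kcal/mol too low, which counts as a hit.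

Set against the geometry's own level, in electronic energy in the gas phase, the change from B3LYP-D3(BJ)/def2-SVP to B3LYP-D3(BJ)/def2-TZVP//B3LYP-D3(BJ)/def2-SVP raises the barrier, counted from the separated molecules, by 3.6 kcal/mol. The second comparison runs on that same reference: in electronic energy in the gas phase, the change from B3LYP-D3(BJ)/def2-SVP to M06-2X/6-311+G(d,p)//B3LYP-D3(BJ)/def2-SVP raises the barrier, counted from the separated molecules, by 4.0 kcal/mol. The third comparison has the same reference: in electronic energy in the gas phase, the change from B3LYP-D3(BJ)/def2-SVP to PBE0-D3(BJ)/def2-SVP//B3LYP-D3(BJ)/def2-SVP lowers the barrier, counted from the separated molecules, by 1.8 kcal/mol.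

The step closes with a -41.0 kcal/mol reaction energy at B3LYP-D3(BJ)/def2-SVP in the gas phase, in electronic energy, between the minima at the two ends of the path. The calculation also has a -43.8 kcal/mol reaction energy at ωB97M-V/def2-TZVP//B3LYP-D3(BJ)/def2-SVP in the gas phase, in electronic energy, between the minima at the two ends of the path. The ring product stands at a -50.1 kcal/mol reaction energy at ωB97M-V/def2-TZVP//B3LYP-D3(BJ)/def2-SVP in the gas phase, in electronic energy, between the separate, relaxed molecules of the two sides. The blind forecast of -39.0 kcal/mol for the reaction energy in electronic energy between the separate, relaxed molecules of the two sides at ωB97M-V/def2-TZVP//B3LYP-D3(BJ)/def2-SVP in the gas phase proved 11.1 kcal/mol too high.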